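`O=[C:7]1[O:9][C@@H:6]2[CH:1]=[CH:3][C@@:10]1(F)[C:11](c1ccc(C(F)(F)F)cc1)=[CH:2]2`

The bonds to be broken are C10-C7 and C6-O9, and none has to be made, in this reaction: `O=[C:7]1[O:9][C@@H:6]2[CH:1]=[CH:3][C@@:10]1(F)[C:11](c1ccc(C(F)(F)F)cc1)=[CH:2]2>>O=[C:7]=[O:9].FC(F)(F)c1ccc(-[c:11]2[c:10](F)[cH:3][cH:1][cH:6][cH:2]2)cc1`.

The step drawn here, read from left to right, is a retro-Diels-Alder loss of carbon dioxide from the bicyclic adduct of a 2-pyrone and an alkyne.

The reactant is a bicycle with C6 and C10 as its bridgeheads. Three bridges of two atoms each join them: C7 and O9 of the lactone, the alkene C1 and C3, and the alkene C2 and C11. Any two bridges close a ring of six atoms. C10 carries no hydrogen: it bears a fluorine atom and is bonded to C3, C11 and C7. C6 bears one hydrogen and is bonded to O9, C1 and C2. C7 is the carbonyl carbon, bonded to its carbonyl oxygen, to O9 and to C10. C11 carries a phenyl ring with a trifluoromethyl group at its para position.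

Breaking C10-C7 and C6-O9 frees C7 with its two oxygens as carbon dioxide, and O9-C7 rises to a double bond. The remaining six ring carbons make up a new benzene ring. In this ring C10-C3, C10-C11, C1-C6 and C6-C2, all single in the reactant, gain double-bond character, while C3-C1 and C11-C2, drawn double in the reactant, are now benzene ring bonds. C10 keeps its fluorine beside C11 with its aryl group, and C3, C1, C6 and C2 each bear one hydrogen.

B3LYP-D3(BJ)/def2-SVP, gas phase, for energies, geometries and harmonic frequencies alike; in this class one molecule passes through the saddle point, and both barriers count from the reactant at its lowest located minimum.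

At absolute zero the vibrations still hold energy, the zero-point energy; its change up to the saddle point corrects the electronic barrier.

-1.6 kcal/mol: that is the correction of this step, whose barrier is 12.4 kcal/mol in electronic energy and 10.8 kcal/mol with zero-point energy.

Over 356 counted steps of the class: a median correction of -1.7 kcal/mol, -1.9 kcal/mol to -1.5 kcal/mol for four in five; this step's correction lies inside that range.

For a further step of the class: its electronic barrier less 1.7 kcal/mol, margin 0.2 kcal/mol: enough in at least four of five counted steps.

Tried on this step: 12.4 kcal/mol with 1.7 kcal/mol taken off comes to 10.7 kcal/mol; the calculation gives 10.8 kcal/mol: 0.1 kcal/mol off, inside the margin.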